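The groups at the reacting atoms can be read from the drawing `COC(=O)[N-:9][N+:2](C)=[CH2:5].CS[C:3]#[C:1]C>>COC(=O)[N:9]1[N:2](C)[CH2:5][C:3](SC)=[C:1]1C`. The step drawn here, read from left to right, is a 1,3-dipolar cycloaddition of an azomethine imine to an alkyne. The azomethine imine has a chain of three atoms, C5, N2 and N9. C5 is a methylene end, doubly bonded to N2. N2 carries a methyl group and the formal positive charge. N9, singly bonded to N2, carries the formal negative charge and a methoxycarbonyl group, attached through its carbonyl carbon. The two alkyne carbons bear different groups: C3 has a methylthio group, attached through sulfur, and C1 has a methyl group. Two bonds form, each between an end of the chain and an alkyne carbon: C5-C3 joins the methylene end to the sulfur-bearing carbon, and N9-C1 joins the nitrogen end to the methyl-bearing carbon. The C5-N2 double bond drops to a single bond, and the C3-C1 triple bond drops to a double bond. The product is a neutral five-membered ring. Barriers are told in electronic energy, at B3LYP-D3(BJ)/def2-SVP; as its zero a barrier has the separated molecules; the structures are the gas-phase ones throughout, and a solvent model is laid on them in single-point calculations. From a conductor-like polarizable continuum model of acetonitrile to the SMD (solvation model based on density) continuum model of acetonitrile this step's barrier goes from 4.9 kcal/mol to 4.1 kcal/mol: a change of -0.8 kcal/mol. Among the steps counted for the class, 207 in all, the barrier shifts by a median of -0.7 kcal/mol, in eight of ten steps by -1.3 kcal/mol to -0.3 kcal/mol; this step is one of the counted; it lies within that span. As for a further step of this class, take 0.7 kcal/mol off its barrier in the conductor-like model of acetonitrile to estimate the one in the SMD model of acetonitrile; the margin on that is 0.6 kcal/mol, the farthest that the span runs from its median; the margin is on the shift alone, not on how true either model is; more than half of the median shift is margin here (0.6 kcal/mol of 0.7 kcal/mol): the direction carries to a further step, the size much less so. For the step at hand, 4.9 kcal/mol less 0.7 kcal/mol gives 4.2 kcal/mol, while the SMD model of acetonitrile gives 4.1 kcal/mol, so that 0.1 kcal/mol lies between the two, inside the margin; with nothing taken off the gap would be 0.8 kcal/mol.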